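Note to self: read the reactant before touching any number. `CCC(=O)[C:2](/[CH:6]=[N:3]/C)=[C:5](\C)[CH3:1]` has a ketone on C2, with an ethyl group on its far side. C2 also carries C6, the imine carbon, which bears one hydrogen and is double-bonded to N3, and N3 carries a methyl group. C2 is double-bonded to C5, and C5 bears two methyl groups. C1 is the carbon of one of those methyl groups, and H1 sits on C1. Walking along the chain from C1 through C5, C2 and C6 brings me to N3.

The whole step as drawn: `CCC(=O)[C:2](/[CH:6]=[N:3]/C)=[C:5](\C)[CH3:1]>>CCC(=O)/[C:2](=[CH:6]/[NH:3]C)[C:5](C)=[CH2:1]`. H1-C1 breaks and H1-N3 forms. C1-C5 rises to a double bond, and so does C2-C6. C5-C2 drops to a single bond, and so does C6-N3. In the product, C1 is a methylene end, and N3 holds its methyl group and the former H1. The ketone looks the same on both sides. As drawn, from left to right, this step is a [1,5] sigmatropic shift of hydrogen from a methyl group, cis to the imine carbon and facing the lone pair of nitrogen, to the nitrogen of a 1-azadiene, giving a dienamine.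

The saddle point and the minima on both sides were optimised at B3LYP-D3(BJ)/def2-SVP, and every other level here is a single point on those geometries. What is open? How high is the barrier at each level, and how far apart are those numbers? Which way does each shift go? For the numbers, energies are given in electronic energy at B3LYP-D3(BJ)/def2-SVP in the gas phase and a barrier is counted from the reactant at its lowest located minimum, unless something else is named.

Shifts before barriers, taking the level names one at a time. To begin, the name that drops the suffix of the geometry's level: in electronic energy in the gas phase, the change from B3LYP-D3(BJ)/def2-SVP to B3LYP/def2-SVP//B3LYP-D3(BJ)/def2-SVP moves the barrier, counted from the reactant at its lowest located minimum, by 0.3 kcal/mol: the two values count as about the same. Next, the same functional name with another basis set: in electronic energy in the gas phase, the change from B3LYP-D3(BJ)/def2-SVP to B3LYP/6-31G(d)//B3LYP-D3(BJ)/def2-SVP raises the barrier, counted from the reactant at its lowest located minimum, by 3.7 kcal/mol (this shift includes the effect of dropping the dispersion correction). Now another functional, on the basis set of the geometry's level: in electronic energy in the gas phase, the change from B3LYP-D3(BJ)/def2-SVP to ωB97X-D/def2-SVP//B3LYP-D3(BJ)/def2-SVP raises the barrier, counted from the reactant at its lowest located minimum, by 1.5 kcal/mol. To finish, another functional and another basis set at once: in electronic energy in the gas phase, the change from B3LYP-D3(BJ)/def2-SVP to M06-2X/6-311+G(d,p)//B3LYP-D3(BJ)/def2-SVP raises the barrier, counted from the reactant at its lowest located minimum, by 4.7 kcal/mol.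

Now the barriers themselves, in that order, with the geometry's own level at the head. The step starts from a barrier of 20.4 kcal/mol at B3LYP-D3(BJ)/def2-SVP in the gas phase, in electronic energy, above the reactant at its lowest located minimum. The first single point has a barrier of 20.1 kcal/mol at B3LYP/def2-SVP//B3LYP-D3(BJ)/def2-SVP in the gas phase, in electronic energy, above the reactant at its lowest located minimum. The second has a barrier of 24.1 kcal/mol at B3LYP/6-31G(d)//B3LYP-D3(BJ)/def2-SVP in the gas phase, in electronic energy, above the reactant at its lowest located minimum. The third has a barrier of 21.9 kcal/mol at ωB97X-D/def2-SVP//B3LYP-D3(BJ)/def2-SVP in the gas phase, in electronic energy, above the reactant at its lowest located minimum. The fourth has a barrier of 25.1 kcal/mol at M06-2X/6-311+G(d,p)//B3LYP-D3(BJ)/def2-SVP in the gas phase, in electronic energy, above the reactant at its lowest located minimum.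

What about the two ends of the path, reactant against product? Same order again. The geometry's own level has a -4.4 kcal/mol reaction energy at B3LYP-D3(BJ)/def2-SVP in the gas phase, in electronic energy, between the reactant and the product, each at its lowest located minimum. The first single point has a -4.9 kcal/mol reaction energy at B3LYP/def2-SVP//B3LYP-D3(BJ)/def2-SVP in the gas phase, in electronic energy, between the reactant and the product, each at its lowest located minimum. The second has a -0.8 kcal/mol reaction energy at B3LYP/6-31G(d)//B3LYP-D3(BJ)/def2-SVP in the gas phase, in electronic energy, between the reactant and the product, each at its lowest located minimum. The third has a -5.4 kcal/mol reaction energy at ωB97X-D/def2-SVP//B3LYP-D3(BJ)/def2-SVP in the gas phase, in electronic energy, between the reactant and the product, each at its lowest located minimum. The fourth has a -3.3 kcal/mol reaction energy at M06-2X/6-311+G(d,p)//B3LYP-D3(BJ)/def2-SVP in the gas phase, in electronic energy, between the reactant and the product, each at its lowest located minimum.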